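Let us put the reaction on the board: `[c:7]1([N+](=O)[O-])[cH:8][c:10]([O:2][C:4](C)([CH:3]=[CH2:1])C)c2c(S(N=C(N2)Nc2ccccc2Br)(=O)=O)c1>>Brc1c(cccc1)NC1=NS(=O)(C2C=[C:7]([C@H:8]([C:10](=[O:2])C=2N1)[CH2:1][CH:3]=[C:4](C)C)[N+](=O)[O-])=O`. We begin with what sits on the reacting atoms. C4 carries two methyl groups and is bonded to O2 and to the vinyl carbon C3. O2 sits on the ring carbon C10. Its neighbour C8 carries a hydrogen, and the next ring carbon, C7, carries the nitro group. The same ring is fused to a six-membered ring that holds the sulfonyl group. In the product, C1 is bonded to C8, O2 is a carbonyl oxygen on C10, C3 is double bonded to C4, and C1-C3 has become a single bond. One bond forms, C1-C8, and one breaks, C4-O2.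

The drawing shows the Claisen rearrangement of an allyl aryl ether.

Before any numbers, let us hear what a forecaster made of these structures. The forecaster reasoned that the product gives up the aromatic character of the ring and gets only part of that back from the new carbonyl. It argued that the two methyl groups on C4 should weaken the C4-O2 bond and stabilise positive charge on the departing allyl fragment. The forecaster expected the nitro group and the sulfonyl-bearing ring to make the aryloxy unit a good leaving group. The forecaster reasoned that these features would lower the barrier. The forecaster pictured a polarised transition state like an allyl cation paired with a phenoxide. Breaking of C4-O2 should stand well ahead of making of C1-C8, with C4-O2 strongly stretched and C1-C8 long.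

Now for the geometry. Two reference lengths go on the board: C4-O2 at 1.47 Å in the path's first minimum and C1-C8 at 1.57 Å at the product end of the path. Turning to the two bonds that change, the calculation has lengths of 2.22 Å for C1-C8 and 2.23 Å for C4-O2 in the transition state. For the forming bond, the forecast of 2.50 Å for C1-C8 came out 0.28 Å too long. The guess of 2.20 Å for C4-O2 came out 0.03 Å too short.

What do the bond orders add? Bond orders are Wiberg values, computed with GFN2-xTB. We write down a bond order of 0.29 for C1-C8 in the transition state and a bond order of 0.21 for C4-O2. Around the ring we read a bond order of 1.22 for C10-C8 and a bond order of 1.24 for C8-C7, and on the oxygen side a bond order of 1.46 for O2-C10. The allyl unit shows a bond order of 1.41 for C3-C4 and a bond order of 1.50 for C1-C3.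

What is the barrier? Numbers mean gas-phase electronic energy, measured from the reactant-side minimum, unless said otherwise. Both energies and geometries rest on OrbMol v2, which is a neural network potential. The calculation shows a barrier of 28.8 kcal/mol. The blind forecast of 28.0 kcal/mol for the barrier turned out 0.8 kcal/mol too low. For the balance of the step we write down a 5.4 kcal/mol reaction energy between the minima at either end. A single initial conformer underlies the barrier. The potential approximates ωB97M-V in def2-TZVPD. A correction fitted to DFT on related steps lowered the energy of the saddle point by three tenths of a kcal/mol.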